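`CO[C:6]1=[C:9](c2ccccn2)[CH2:1][S:8](=O)(=O)[CH2:3]1`

Two bonds have to break here, C1-S8 and C3-S8, and none is drawn as new: `CO[C:6]1=[C:9](c2ccccn2)[CH2:1][S:8](=O)(=O)[CH2:3]1>>CO[C:6]([C:9](c1ccccn1)=[CH2:1])=[CH2:3].O=[S:8]=O`. The step drawn here, read from left to right, is a cheletropic loss of sulfur dioxide from a 3-sulfolene to a diene.

Read the left-hand structure around the ring. The reactant is a five-membered ring with one sulfur and four carbons. S8 carries two oxygens and is held between two methylene carbons, C1 and C3. C1 is joined to C9, C3 to C6, and C6 and C9 share the ring double bond. The methoxy group stands on C6 and the pyridine ring on C9, and neither group is touched in the drawing. On the right, the four carbons stand as an open chain, C1, C9, C6, C3, in the diene `[CH2:3]=[C:6](OC)[C:9](=[CH2:1])c1ccccn1`. S8 has gone off with its two oxygens as sulfur dioxide, `O=[S:8]=O`. The two oxygens stay on S8 throughout, and no hydrogen moves in the drawing. C1-C9 rises to a double bond, C6-C3 rises to a double bond, and C9-C6 drops to a single bond. So one double bond in the ring gives way to two in the chain.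

That is all the drawing gives me. For energies and bond orders I turn to the calculation. Throughout, unless something else is named, an energy here is an electronic energy at B3LYP-D3(BJ)/def2-SVP in the gas phase, and a barrier is counted from the minimum at the reactant end of the path. Bond orders are Wiberg bond orders in the IAO basis.

Take S8 and its two neighbours, C1 and C3: 3% into the stretch of the path in which the bonds change, the electronic energy at B3LYP-D3(BJ)/def2-SVP in the gas phase stands at 6.7 kcal/mol above the minimum at the reactant end of the path; C1-S8 is 1.88 Å long (bond order 0.71), C3-S8 is 1.86 Å long (0.71).

Where does the transition state lie on this path? The transition state comes at 52% of the stretch of the path in which the bonds change. Judged by how far the bond changes have come, the transition state is central.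

How high does it stand? The step carries a 20.8 kcal/mol barrier in electronic energy above the minimum at the reactant end of the path at B3LYP-D3(BJ)/def2-SVP in the gas phase. Beside it stands a 34.2 kcal/mol barrier in electronic energy above the minimum at the reactant end of the path at ωB97M-V/def2-TZVP//B3LYP-D3(BJ)/def2-SVP in the gas phase.

And what do C1-S8 and C3-S8 look like at the transition state? 52% into the stretch of the path in which the bonds change, the electronic energy at B3LYP-D3(BJ)/def2-SVP in the gas phase stands at 20.8 kcal/mol above the minimum at the reactant end of the path; C1-S8 is 2.41 Å long (bond order 0.30), C3-S8 is 2.13 Å long (0.46). Along the path the bonds change in one stage.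

Back once more to S8, with C1 and C3 beside it: 98% into the stretch of the path in which the bonds change, the electronic energy at B3LYP-D3(BJ)/def2-SVP in the gas phase stands at 9.7 kcal/mol above the minimum at the reactant end of the path; C1-S8 is 2.89 Å long (bond order 0.04), C3-S8 is 2.64 Å long (0.12). At 98% of that stretch the path is not yet at its end: the energy there lies 9.2 kcal/mol above the minimum at the product end of the path. The step has a reaction energy in electronic energy between the minima at the two ends of the path at B3LYP-D3(BJ)/def2-SVP in the gas phase that comes to 0.5 kcal/mol. This step's reaction energy is better taken from ωB97M-V/def2-TZVP, which on the same geometries gives +12.5 kcal/mol.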